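One bond to make and one to break: in `COc1ccc2n[c:2]([Cl:4])c(/C=C\c3cc(C(F)(F)F)cc(C(F)(F)F)c3)cc2c1.c1cc[n-:6]c1>>COc1ccc2n[c:2](-[n:6]3cccc3)c(/C=C\c3cc(C(F)(F)F)cc(C(F)(F)F)c3)cc2c1.[Cl-:4]`, C2-N6 forms and C2-Cl4 breaks. The drawing shows an attack of an anionic nucleophile on an aromatic carbon that bears a halogen. The source is the neural network potential OrbMol v2.

The drawing comes next. In the substrate, C2 has three neighbours: Cl4, a ring nitrogen and a ring carbon. That ring carbon carries a carbon-carbon double bond, and the other end of the double bond bears a benzene ring with two trifluoromethyl groups. A methoxy group stands on the second six-membered ring of the fused pair. The pyrrolide is a five-membered ring with the formal negative charge on N6, and N6 carries no hydrogen. On the product side, C2 keeps its two ring neighbours and Cl4 appears as chloride. The double bond, the methoxy group and both trifluoromethyl groups are drawn the same on both sides.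

The drawing leaves several things open. How long are the two bonds at the saddle point? Which partner gives electrons? How high is the barrier, and where does the step finish?

Take the lengths picture by picture. The substrate has C2-Cl4 measuring 1.74 Å at the reactant end of the path. The optimised saddle point has lengths of 2.02 Å for C2-N6 and 1.79 Å for C2-Cl4 at the transition state. The product has C2-N6 measuring 1.41 Å at the product end of the path.

Here GFN2-xTB supplied the Wiberg bond orders and the charges. How much bond is there at those saddle-point distances? The calculation shows C2-N6 with a bond order of 0.38 at the transition state, beside C2-Cl4 with a bond order of 0.89.

Now the electrons. The pyrrolide has given up charge at the transition state, and the substrate has taken up charge at the transition state.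

That leaves the energy, the number I care about when planning a reaction. For what comes next, the scale is gas-phase electronic energy, and a barrier counts from the complex of the two partners, unless said otherwise.

How high is the step? The calculation puts it at a barrier of 7.7 kcal/mol. Only one starting conformer was followed. And where does it finish? The computed result for the step is a reaction energy of -36.4 kcal/mol, between the minima at the two ends of the path. A fit to DFT on like steps has the saddle point lowered by three tenths of a kcal/mol. The potential mimics ωB97M-V/def2-TZVPD.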